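`C[Si](C)(C)[C:5]1=[CH:1][C@H:3](C)[C:2](=O)[O:7][CH2:6]1>>C[Si](C)(C)[C:5](/[CH:1]=[CH:3]/C)=[CH2:6].O=[C:2]=[O:7]`

`C[C@@H:3]1[CH:1]=[C:5](C(F)(F)F)[CH2:6][O:7][C:2]1=O>>C/[CH:3]=[CH:1]/[C:5](C(F)(F)F)=[CH2:6].O=[C:2]=[O:7]`

As drawn, from left to right, either reaction is a retro-hetero-Diels-Alder loss of carbon dioxide from a 3,6-dihydro-2-pyranone to a diene.

What stays the same in the trimethylsilyl member and the trifluoromethyl member is the six-membered ring of a cyclic ester, with five ring carbons and one ring oxygen. Around that ring, the carbonyl carbon C2 is bonded to the ring oxygen O7, O7 to the methylene carbon C6, and C6 to C5. C5 is double-bonded to C1, and C1 is bonded to C3, which bears a methyl group and is joined back to C2. In each reaction C3-C2 and C6-O7 break, and no new bond joins atoms that were apart. In the same step, C3-C1, C5-C6 and O7-C2 each rise to a double bond, and C1-C5 drops to a single bond. The one group that is changed sits on C5: trimethylsilyl in the trimethylsilyl member, trifluoromethyl in the trifluoromethyl member. C5 belongs to neither breaking bond, but it is bonded directly to C6, an end of the breaking C6-O7. The products are carbon dioxide, which holds C2 and O7, and a diene in which C5 carries the changed group and C6 is a terminal methylene carbon.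

All barriers here are electronic energies in the gas phase; no lower barrier is named where the two lie within 1.0 kcal/mol; the zero of both barriers is the reactant at its lowest located minimum; the geometries come from B3LYP-D3(BJ)/def2-SVP for both levels.

For the trimethylsilyl member the barrier at B3LYP/def2-SVP is 39.9 kcal/mol, for the trifluoromethyl member it is 40.9 kcal/mol; at 1.0 kcal/mol apart the two are too close to call.

At B3LYP-D3(BJ)/def2-SVP the barrier is 39.0 kcal/mol for the trimethylsilyl member and 40.2 kcal/mol for the trifluoromethyl member; the trimethylsilyl member's is the lower by 1.2 kcal/mol.

The barriers move by -0.9 kcal/mol for the trimethylsilyl member and by -0.7 kcal/mol for the trifluoromethyl member between B3LYP/def2-SVP and B3LYP-D3(BJ)/def2-SVP; the gap, the trifluoromethyl member's barrier less the trimethylsilyl member's, goes from +1.0 kcal/mol to +1.2 kcal/mol: a move of 0.2 kcal/mol.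

For the 387 pairs counted in this class, which 306 reactions make up, barriers move by 0.9 kcal/mol in the median, gaps by 0.4 kcal/mol, each taken without its sign; in eight of ten pairs the gap moves by 1.0 kcal/mol at most; 253 of the pairs have a gap that is called at B3LYP/def2-SVP: at B3LYP-D3(BJ)/def2-SVP the order is kept in 236 of these, turned round in none and too close to call in 17; this pair is among those counted.

As for a further pair of this class, the gap at B3LYP-D3(BJ)/def2-SVP is estimated as the gap at B3LYP/def2-SVP, plus or minus 1.0 kcal/mol in eight cases of ten; against a gap's 0.4 kcal/mol, a barrier's own median move is 0.9 kcal/mol: twice as much or more; none of these numbers says how accurate either level is.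

Worked on this pair: a move of 0.2 kcal/mol, within the 1.0 kcal/mol that eight of ten keep; and an order that cannot be called at B3LYP/def2-SVP is called at B3LYP-D3(BJ)/def2-SVP: the lower barrier is the trimethylsilyl member's.

How often such an estimate holds was counted on some computed cases of the class; for further cases it may hold less often.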